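`Br[C:8]([CH:6]=[CH2:9])=[CH2:4].O=[N+]([O-])[CH:7]=[CH2:5]`

Both reactions join a diene to nitroethylene, `[CH2:5]=[CH:7][N+](=O)[O-]`, whose nitro group stands on C7. The diene carries one group on its internal carbon C8: a bromine atom in the bromo member, `[CH2:9]=[CH:6][C:8](=[CH2:4])Br`, and a cyclopropyl ring in the cyclopropyl member, `[CH2:9]=[CH:6][C:8](=[CH2:4])C1CC1`. The diene ends are C4 and C9, and the alkene carbons of the partner are C5 and C7. Two bonds form, C9-C7 and C4-C5, and a six-membered ring closes. C6-C8 rises to a double bond, while C9-C6, C8-C4 and C7-C5 drop to single bonds. C8 takes part in neither new bond, yet it stands directly next to C4, one end of C4-C5.

The forecaster reasoned that the bent bonds of the cyclopropyl ring would push density into the diene, and that this would narrow the gap to the empty orbital of nitroethylene. It reasoned that bromine would pull density inductively and lower the filled orbital of the diene. The forecaster concluded that the cyclopropyl diene should have the lower barrier. The forecaster judged that the gap should be moderate, since the substituent stands at least one atom removed from both forming bonds.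

What follows is electronic energy at ωB97M-V/def2-TZVP on geometries from B3LYP-D3(BJ)/def2-SVP in the gas phase wherever nothing else is named, with each barrier counted from the separated molecules. The blind forecast that the cyclopropyl member would have the lower barrier holds: the barrier in electronic energy above the separated molecules at ωB97M-V/def2-TZVP//B3LYP-D3(BJ)/def2-SVP in the gas phase for the bromo member, 15.4 kcal/mol, is higher than that for the cyclopropyl member, 12.9 kcal/mol. On the size of the gap, the blind forecast of 2.5 kcal/mol for the gap by which the cyclopropyl member would lie below the other, both barriers taken in electronic energy above the separated molecules at ωB97M-V/def2-TZVP//B3LYP-D3(BJ)/def2-SVP in the gas phase, came out exactly right, which counts as a hit. In the calculation, the barrier in electronic energy above the separated molecules at ωB97M-V/def2-TZVP//B3LYP-D3(BJ)/def2-SVP in the gas phase of the bromo member lies 2.5 kcal/mol above that of the cyclopropyl member.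

Now the transition states, taken bond by bond. At C4, beside the substituted carbon, the new bond is C4-C5. The optimised structures have C4-C5 measuring 2.12 Å at the transition state of the bromo member and C4-C5 measuring 2.09 Å at the transition state of the cyclopropyl member. The other new bond lies at the end of the diene beyond C6, and there C9-C7 at the transition state of the bromo member, 2.46 Å, is shorter than that bond at the transition state of the cyclopropyl member, 2.52 Å.

Bond orders are Wiberg bond orders in the IAO basis, at B3LYP-D3(BJ)/def2-SVP. At the transition state of the bromo member, C4-C5 is further along than C9-C7, and at the transition state of the cyclopropyl member, C9-C7 is less advanced than C4-C5. How evenly do the two forming bonds change? The synchronicity at the transition state of the bromo member, 0.72, is larger than that at the transition state of the cyclopropyl member, 0.64. Now the overall progress of those bonds. The mean share of their change in bond order that the two forming bonds have made at the transition state of the cyclopropyl member, 32%, and that at the transition state of the bromo member, 33%, are about the same. The transition state is early in both members.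

The bromo product is `O=[N+]([O-])[C@@H]1CC=C(Br)CC1`, and the cyclopropyl product is `O=[N+]([O-])[C@H]1CC=C(C2CC2)CC1`. The reaction energy in electronic energy between the separate, relaxed molecules of the two sides at ωB97M-V/def2-TZVP//B3LYP-D3(BJ)/def2-SVP in the gas phase for the cyclopropyl member, -51.7 kcal/mol, and that for the bromo member, -51.7 kcal/mol, are about the same.

How does the barrier go with the C9-C7 distance at the transition state?

In this pair the lower barrier in electronic energy above the separated molecules at ωB97M-V/def2-TZVP//B3LYP-D3(BJ)/def2-SVP in the gas phase goes with the longer C9-C7 distance at the transition state.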